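At the reactant end of the path, before any bond has started to change, the step stands as `c1ccc([CH:5]=[N+:3]=[N-:7])cc1.C1CC[C:9](=[S:4])CC1>>c1ccc([C@@H:5]2[N:3]=[N:7][C:9]3(CCCCC3)[S:4]2)cc1`. The step drawn here, read from left to right, is a 1,3-dipolar cycloaddition of a diazo compound to a thiocarbonyl group.

One molecule, `[N-:7]=[N+:3]=[CH:5]c1ccccc1`, is phenyldiazomethane, built on a chain of three atoms: C5, N3 and N7, with N3 in the middle. As drawn, N3 carries a formal positive charge and the terminal N7 a formal negative charge. C5 bears one hydrogen and a phenyl ring, and these are its only substituents. The other molecule, `[S:4]=[C:9]1CCCCC1`, is cyclohexanethione. Its C9 is a member of a six-membered carbocycle, is bound to two methylene groups of that ring and carries no hydrogen. S4 is bound to C9 alone, by a double bond, and bears no further group.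

Two bonds form. C5-S4 joins the carbon end of the chain to the sulfur of the thiocarbonyl group. N7-C9 joins the nitrogen end of the chain to the ring carbon. Each end of the chain thus takes one atom of the thiocarbonyl group, and the two molecules become one. C5-N3 drops to a single bond. S4-C9 drops to a single bond. The formal charges on N3 and N7 are gone from the drawn product.

That product is `c1ccc([C@@H:5]2[N:3]=[N:7][C:9]3(CCCCC3)[S:4]2)cc1`. Its new five-membered ring runs through C5, N3, N7, C9 and S4 and back to C5, so the sulfur stands between the two carbons and the two nitrogens stand next to each other. C5 now bears hydrogen, the phenyl ring, N3 and S4, four different substituents, and it is drawn with one configuration. C9 bears N7, S4 and the two methylene groups, so it belongs to the new ring and to the cyclohexane ring alike, as a spiro centre.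

Between these two ends of the path lies the saddle point, where the reacting atoms form a ring of five atoms. The question for this step is how far C5-S4 and N7-C9 have come at that point.

Energies are electronic, at B3LYP-D3(BJ)/def2-SVP in the gas phase, counted from the complex of the two partners; how far a bond has come means the share made of its change in Wiberg bond order between the path's two ends. 8.5 kcal/mol up to the saddle point, -21.2 kcal/mol from end to end of the path. At the saddle point C5-S4 measures 2.53 Å (bond order 0.29) and N7-C9 measures 2.17 Å (bond order 0.33). The 64 steps of its class, computed alike, have a median of 32% for how far the two forming bonds have come at the saddle point, and eight of ten lie between 27% and 37%; here it is 31% on the mean: this step lies inside that span. Up to a reaction energy of -21.1 kcal/mol, their median, these steps make up the more downhill half, with saddle points at a median of 28%; the other half at 36%: in this class the bonds have come less far at the saddle points of the more downhill steps; this step is of the more downhill half. Its class beside two others computed alike, in the order of their median reaction energies; each gives that median and the median of how far the bonds have come at the saddle points: 259 steps of the kind a loss of carbon dioxide from a dioxazolone to an isocyanate (the Lossen type): -46.1 kcal/mol, 45%; this step's own class, 64 steps: -21.1 kcal/mol, 32%; 155 steps of the kind a 1,3-borotropic shift of an allylboron compound: +4.5 kcal/mol, 54%. Eight of ten or more of the steps of this step's class keep within 5 points of its median; allow for as much on a next step of the class; less far the more downhill that next step is. With the geometries unchanged, a better level, ωB97M-V/def2-TZVP, gives this step a reaction energy of -29.4 kcal/mol. At ωB97M-V/def2-TZVP the median reaction energy for this step's class would be about -29 kcal/mol in place of -21.1 kcal/mol.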